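Look at the bonds to be made in `CC(C)/[CH:2]=[S+:8]/[O-:9].N#CC[C:6]#[CH:5]>>CC(C)[C@@H:2]1[S:8][O:9][C:6](CC#N)=[CH:5]1`: C2-C5 forms and O9-C6 forms. Nothing has to be broken outright in the drawing. C2-S8 drops to a single bond, C5-C6 drops from a triple to a double bond, and S8 stays attached to both C2 and O9. Walk round the product `CC(C)[C@H:2]1[CH:5]=[C:6](CC#N)[O:9][S:8]1` and you count a ring of five atoms: C2, S8, O9, C6, C5.

That reaction carries an isopropyl group on C2. Now take the second reaction, where `[O-:9]/[S+:8]=[CH:2]/c1ccc(Cl)cc1` meets the partner `[CH:5]#[C:6]CC#N`. Where does the change sit? On C2 itself, an atom that gains a bond, with a 4-chlorophenyl group in place of the isopropyl group. Everything else stays as it was, including the arm with the cyano group on C6. That leaves two questions for you. What does the new group do to the barrier? And what do the two new bonds look like at each transition state?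

Energies need a convention, and it is this: unless something else is named, barriers are counted from the separated molecules and given in electronic energy, in the gas phase, at ωB97M-V/def2-TZVP//B3LYP-D3(BJ)/def2-SVP. In the calculation, from the isopropyl member to the 4-chlorophenyl member the barrier in electronic energy above the separated molecules at ωB97M-V/def2-TZVP//B3LYP-D3(BJ)/def2-SVP in the gas phase goes down by 2.1 kcal/mol, from 18.4 kcal/mol to 16.3 kcal/mol.

Now the transition states, bond by bond. The group stands on C2. The bond to ask about is therefore the one made at that atom, C2-C5, and O9-C6 comes up next. The optimised structures have lengths of 2.17 Å for C2-C5 and 2.22 Å for O9-C6 at the transition state of the isopropyl member, and lengths of 2.18 Å for C2-C5 and 2.16 Å for O9-C6 at the transition state of the 4-chlorophenyl member.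

How far has each new bond come? You need one definition for that: the bond orders are of Wiberg's kind, in the IAO basis, at B3LYP-D3(BJ)/def2-SVP. With that in hand, the two members are about the same in the C2-C5 distance, the share of its change in bond order that C2-C5 has made and the share of its change in bond order that O9-C6 has made, all at the transition state.

Now look at the oxygen end of the forming ring. What does O9-C6 do across the pair? O9-C6 at the transition state of the isopropyl member, 2.22 Å, is longer than that bond at the transition state of the 4-chlorophenyl member, 2.16 Å.

Where on the path do these saddle points stand? The transition state is early in both members.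

And where does the step end, once the ring is closed? The reaction energy in electronic energy between the separate, relaxed molecules of the two sides at ωB97M-V/def2-TZVP//B3LYP-D3(BJ)/def2-SVP in the gas phase for the isopropyl member, -57.5 kcal/mol, is lower than that for the 4-chlorophenyl member, -56.1 kcal/mol.

Back to the barriers for a moment, taken at the level of the geometries: the barrier in electronic energy above the separated molecules at B3LYP-D3(BJ)/def2-SVP in the gas phase for the isopropyl member, 7.9 kcal/mol, and that for the 4-chlorophenyl member, 7.1 kcal/mol, are about the same.

Does the O9-C6 distance at the transition state go with the barrier in this pair?

In this pair the lower barrier in electronic energy above the separated molecules at ωB97M-V/def2-TZVP//B3LYP-D3(BJ)/def2-SVP in the gas phase goes with the shorter O9-C6 distance at the transition state.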